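The question is which bonds have to be made and broken in the step `C[N-:2][N+:8]#[C:6]C(F)(F)F.C[C:3](C)=[CH2:1]>>C[N:2]1[N:8]=[C:6](C(F)(F)F)[CH2:1][C:3]1(C)C`, and what each molecule brings to it. The step drawn here, read from left to right, is a 1,3-dipolar cycloaddition of a nitrile imine to an alkene. C6-C1 and N2-C3 are the two bonds to be made, and neither has a counterpart on the left-hand side. No pair of bonded atoms comes apart; the change in the old bonds lies in their multiplicity. C1-C3 drops to a single bond. C6-N8, a triple bond as drawn on the left, is a double bond on the right. The two molecules on the left are a nitrile imine and isobutene. In the nitrile imine, a methyl group stands on N2, which carries the formal negative charge; N8 carries the formal positive charge and links N2 to C6, and C6 bears a trifluoromethyl group. In isobutene, C1 is the methylene end of the double bond, and C3 bears two methyl groups. The product is a neutral five-membered ring with two adjacent nitrogen atoms. In that ring, C3 is bonded to N2 and carries both of its methyl groups, while C1, now a ring methylene, stands between C3 and C6.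

A reaction energy is the difference between the separate, relaxed molecules of the two sides; one set of geometries, optimised at B3LYP-D3(BJ)/def2-SVP, serves both levels; the comparison is of electronic energies in the gas phase. For this step the calculation gives a reaction energy of -71.7 kcal/mol at M06-2X/def2-TZVP and of -74.9 kcal/mol at ωB97M-V/def2-TZVP: the reaction energy shifts by -3.2 kcal/mol. Over 323 counted steps of this class, the shift has its median at -3.4 kcal/mol; -4.1 kcal/mol to -2.9 kcal/mol holds eight of ten; this step, one of those counted, lies inside that span. On a further step of the class, take 3.4 kcal/mol off its reaction energy at M06-2X/def2-TZVP to estimate the one at ωB97M-V/def2-TZVP; the margin is 0.7 kcal/mol (how far the span above reaches from its median); that margin is on the change of level alone. For this step the rule yields -71.7 kcal/mol less 3.4 kcal/mol, that is -75.1 kcal/mol; the value computed at ωB97M-V/def2-TZVP is -74.9 kcal/mol, 0.2 kcal/mol away, inside the margin.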